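Look at the step as drawn, `C[C:5]1=[CH:6]CC[CH:2]=[CH:9]1.C[C:8]#[C:7]C#N>>C[C:5]1=[CH:9][C@@H:2]2CC[C@H:6]1[C:7](C#N)=[C:8]2C`, and start with the groups at the reacting atoms. C2 and C6 each carry one hydrogen, and C6 stands next to C5, which bears a methyl group. On the alkyne, C8 bears a methyl group and C7 bears a cyano group. The step drawn here, read from left to right, is a Diels-Alder reaction with an alkyne as the dienophile.

What are the two molecules on the left? `C[C:5]1=[CH:6]CC[CH:2]=[CH:9]1` is a six-membered carbon ring with the double bonds C5-C6 and C9-C2, joined through the single bond C5-C9, and two methylene groups link C2 to C6 around the far side of the ring. The other molecule, `C[C:8]#[C:7]C#N`, has its triple bond C7-C8 between the two groups you have just met.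

And on the right? `C[C:5]1=[CH:9][C@@H:2]2CC[C@H:6]1[C:7](C#N)=[C:8]2C` is one bicyclic molecule with C2 and C6 as bridgeheads, linked by three bridges: the two methylene groups, C9 with C5, and C8 with C7.

Which bonds are new? C6-C7 forms, joining C6 to the alkyne carbon with the cyano group, and C2-C8 forms, joining C2 to the alkyne carbon with the methyl group. Which are gone? C5-C6 drops to a single bond, and so does C9-C2. C5-C9 rises to a double bond, and C7-C8, triple on the left, is a double bond on the right.

One set of geometries, optimised at B3LYP-D3(BJ)/def2-SVP, serves both levels; the comparison is of electronic energies in the gas phase; a reaction energy is the difference between the separate, relaxed molecules of the two sides. This step's reaction energy reads -52.6 kcal/mol at B3LYP-D3(BJ)/def2-SVP and -46.3 kcal/mol at B3LYP-D3(BJ)/def2-TZVP; that is a shift of +6.3 kcal/mol. Among the 121 steps counted for this class, the shift has its median at +5.7 kcal/mol; +4.9 kcal/mol to +8.3 kcal/mol holds eight of ten; among those counted, this step lies inside that span. With a further step of this class in hand, add 5.7 kcal/mol to the value at B3LYP-D3(BJ)/def2-SVP, and the result estimates that step's reaction energy at B3LYP-D3(BJ)/def2-TZVP, allowing 2.6 kcal/mol (how far that span reaches from its median); that margin is on the change of level alone. This step by the rule: -52.6 kcal/mol plus 5.7 kcal/mol comes to -46.9 kcal/mol, where B3LYP-D3(BJ)/def2-TZVP gives -46.3 kcal/mol, a gap of 0.6 kcal/mol, inside the margin.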